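`C[N:2](C)C.CC[CH:5](CC)[F:8]`

Three methyl groups sit on N2. C5 carries two ethyl groups, one hydrogen and F8. Here is the step on the board: `C[N:2](C)C.CC[CH:5](CC)[F:8]>>CC[CH:5](CC)[N+:2](C)(C)C.[F-:8]`. The step drawn here, read from left to right, is a Menshutkin reaction (an amine with an alkyl halide). Two bonds are in play: N2-C5 forms and C5-F8 breaks. As drawn, N2 carries a positive formal charge on the right-hand side, and F8 stands alone as fluoride.

Let us first set out what the forecaster expected from these structures. The forecaster reasoned that fluoride would be a poor leaving group. It thought the stretching of the carbon-fluorine bond would stay costly, and it expected the neutral amine to pay for building up positive charge as it bonded. Those costs should all land in the barrier. The forecaster argued that fluoride could not depart on its own. It therefore expected N2-C5 to run ahead of C5-F8, with the nitrogen bonding closely to carbon before the carbon-fluorine bond loosened. The transition state should then come late, with the nitrogen-carbon bond well developed. The path should still run in one stage through a single saddle.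

Now we walk the path from the reactant end. Barriers are counted from the complex of the two partners; the geometries were optimised in that medium too; unless something else is named they are given in electronic energy, in a conductor-like polarizable continuum model of acetonitrile, at B3LYP-D3(BJ)/ma-def2-SVP (with p functions on hydrogen). Bond orders are Wiberg bond orders in the IAO basis. Our eye stays on N2-C5 and C5-F8. 5% into the stretch of the path in which the bonds change, the electronic energy at B3LYP-D3(BJ)/ma-def2-SVP (with p functions on hydrogen) in a conductor-like polarizable continuum model of acetonitrile stands at 10.1 kcal/mol above the complex of the two partners; N2-C5 is 2.70 Å long (bond order 0.03), C5-F8 is 1.58 Å long (0.71).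

Where does the transition state lie? The transition state comes at 51% of the stretch of the path in which the bonds change. And what do N2-C5 and C5-F8 look like at that spot? 51% into the stretch of the path in which the bonds change, the electronic energy at B3LYP-D3(BJ)/ma-def2-SVP (with p functions on hydrogen) in a conductor-like polarizable continuum model of acetonitrile stands at 27.6 kcal/mol above the complex of the two partners; N2-C5 is 2.23 Å long (bond order 0.36), C5-F8 is 2.13 Å long (0.24). For the saddle point the calculation finds a barrier of 27.6 kcal/mol in electronic energy above the complex of the two partners at B3LYP-D3(BJ)/ma-def2-SVP (with p functions on hydrogen) in a conductor-like polarizable continuum model of acetonitrile. Beside it stands a barrier of 35.0 kcal/mol in electronic energy above the complex of the two partners at ωB97M-V/def2-TZVP//B3LYP-D3(BJ)/ma-def2-SVP (with p functions on hydrogen) in a conductor-like polarizable continuum model of acetonitrile. Turning to the height of the climb, the blind forecast of 35.0 kcal/mol for the barrier in electronic energy above the complex of the two partners at B3LYP-D3(BJ)/ma-def2-SVP (with p functions on hydrogen) in a conductor-like polarizable continuum model of acetonitrile lies 7.4 kcal/mol over the calculated value.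

How far along is the saddle point, judged by the two bonds? The blind forecast that the transition state would be late does not hold: judged by how far the bond changes have come, the transition state is central. Which of the two bonds moves first, or do they move together? The forecast that N2-C5 would change before C5-F8 along the path does not hold: along the path N2-C5 lags behind C5-F8. On the bond that breaks, C5-F8 is half changed at 34% of the stretch of the path in which the bonds change; on the bond that forms, N2-C5 is half changed at 59% of that stretch. And the shape of the whole profile? The blind forecast that the path would run in one stage holds: the path runs in one stage.

Going on along the path, we look once more at N2 and F8. 97% into the stretch of the path in which the bonds change, the electronic energy at B3LYP-D3(BJ)/ma-def2-SVP (with p functions on hydrogen) in a conductor-like polarizable continuum model of acetonitrile stands at 14.8 kcal/mol above the complex of the two partners; N2-C5 is 1.72 Å long (bond order 0.79), C5-F8 is 2.61 Å long (0.03). The point at 97% of that stretch is not the path's end: its energy stands 16.4 kcal/mol above the minimum at the product end of the path. The calculation gives a -1.6 kcal/mol reaction energy in electronic energy between the minima at the two ends of the path at B3LYP-D3(BJ)/ma-def2-SVP (with p functions on hydrogen) in a conductor-like polarizable continuum model of acetonitrile.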